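Both reacting ends of the diene `C1C[C:7](=[CH2:5])[C:1]1=[CH2:3]` are methylene groups, C3 and C5, which carry hydrogens and nothing else. Each is attached to a ring carbon, C3 to C1 and C5 to C7, and C1 and C7 are bonded to each other inside a four-membered ring. The partner `CC(=O)OC[CH:8]=[O:6]` is an aldehyde: C8 holds one hydrogen, the oxygen O6 and an acetoxymethyl group. Among C3, C5 and C8, only C8 bears a group that stays outside the new ring.

The whole change is drawn in `C1C[C:7](=[CH2:5])[C:1]1=[CH2:3].CC(=O)OC[CH:8]=[O:6]>>CC(=O)OC[C@H:8]1[CH2:3][C:1]2=[C:7](CC2)[CH2:5][O:6]1`. C3-C8 and C5-O6 form, C1-C7 rises to a double bond, and C3-C1, C7-C5 and C8-O6 each drop to a single bond. A ring of six atoms results, made up of O6, C8, C3, C1, C7 and C5, and it is fused to the four-membered ring at C1-C7.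

C8 becomes a stereocentre, but the fork lies in how the aldehyde approaches the diene. The same bonds form on both paths, which go by the names exo and endo, with the acetoxymethyl group as the reference for these names. As drawn, the exo path leads to `CC(=O)OC[C@H:8]1[CH2:3][C:1]2=[C:7](CC2)[CH2:5][O:6]1`, the endo path to `CC(=O)OC[C@@H:8]1[CH2:3][C:1]2=[C:7](CC2)[CH2:5][O:6]1`, but the two structures are mirror images, and each path gives both.

From the structures alone, the forecaster reasoned that the saturated acetoxymethyl group would offer no conjugated surface to the diene. It expected that the endo geometry would bring this arm close to the diene terminus and to the hydrogens of C3. The forecaster argued that the compact diene would present too little surface for the ester to attract it strongly. In the exo arrangement the arm would stay clear of the diene, and the ester would be free to rotate. The forecaster expected that the exo path would have the lower barrier, and it judged that a definite gap would separate the two paths.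

The level is ωB97M-V/def2-TZVP//B3LYP-D3(BJ)/def2-SVP in the gas phase, the energies are given in electronic energy and a barrier is counted from the separated molecules, unless something else is named. For the order of the two paths, the blind forecast that the exo path would have the lower barrier does not hold: the barrier in electronic energy above the separated molecules at ωB97M-V/def2-TZVP//B3LYP-D3(BJ)/def2-SVP in the gas phase on the exo path, 25.1 kcal/mol, is higher than that on the endo path, 23.5 kcal/mol. The blind forecast of 1.3 kcal/mol for the gap by which the exo path would lie below the other, both barriers taken in electronic energy above the separated molecules at ωB97M-V/def2-TZVP//B3LYP-D3(BJ)/def2-SVP in the gas phase, came out 2.9 kcal/mol too large.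

Side by side, the barrier in electronic energy above the separated molecules at ωB97M-V/def2-TZVP//B3LYP-D3(BJ)/def2-SVP in the gas phase of the exo path lies 1.6 kcal/mol above that of the endo path, and the endo path is favoured over the exo path, of the paths computed.

Now to the saddle points themselves. On each path the reacting atoms form a ring of six atoms at the transition state, one with the endo shape and the other with the exo shape. As the measure of how far a bond has come, the bond orders are of Wiberg's kind, in the IAO basis, at B3LYP-D3(BJ)/def2-SVP. The transition state is central in both paths. How far have the forming bonds come? The two paths are about the same in the mean share of their change in bond order that the two forming bonds have made, the share of its change in bond order that C3-C8 has made and the share of its change in bond order that C5-O6 has made, all at the transition state.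

The next question is how evenly the two forming bonds share the change. The synchronicity at the endo transition state, 0.80, is smaller than that at the exo transition state, 0.87. Bond by bond, at the endo transition state, C5-O6 is less advanced than C3-C8.

Turning from the saddle points to the two products, the reaction energy in electronic energy between the separate, relaxed molecules of the two sides at ωB97M-V/def2-TZVP//B3LYP-D3(BJ)/def2-SVP in the gas phase on the endo path, -24.2 kcal/mol, and that on the exo path, -24.2 kcal/mol, are about the same. One further comparison stays with the barriers: the barrier in electronic energy above the separated molecules at B3LYP-D3(BJ)/def2-SVP in the gas phase on the endo path, 16.9 kcal/mol, is lower than that on the exo path, 19.1 kcal/mol.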